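`CC(C)(C)c1cccc([S@H+:3][SiH2-:9])c1>>CC(C)(C)c1cccc([S:3][SiH3:9])c1`

`FC(F)(F)c1cccc([S@H+:3][SiH2-:9])c1>>FC(F)(F)c1cccc([S:3][SiH3:9])c1`

As drawn, from left to right, either reaction is a shift of a hydrogen from sulfur to silicon in the Lewis adduct of a silylene with a single thiol molecule, the second half of the insertion into the S-H bond, computed in the gas phase.

One group separates the two structures: where the tert-butyl member has a tert-butyl group on the benzene ring, the trifluoromethyl member has a trifluoromethyl group on that same ring carbon. The rest of the drawing is identical in the two. In each reactant the ring carries sulfur S3 on one carbon, and the varied group stands meta to that carbon, with a single ring carbon between the carbon bearing S3 and the carbon bearing the group. The group thus stands further off, on neither reacting atom and on no atom next to one. S3 bears a formal positive charge and three bonds: to the ring, to H3 and to silicon Si9. Si9 bears a formal negative charge, two hydrogens of its own and its bond to S3. In both reactions the Si9-H3 bond forms and the S3-H3 bond breaks. The Si9-S3 bond is drawn single on both sides. Each product is a neutral molecule with no formal charges, in which S3, with two bonds, links the ring to Si9, and Si9 carries three hydrogens, the former H3 among them.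

For either member a barrier is the height above the reactant at its lowest located minimum; one set of geometries, from B3LYP-D3(BJ)/def2-SVP, serves both levels; the kind of energy and the medium stay the same throughout: electronic energy, in the gas phase; at 1.0 kcal/mol or less a gap counts as too close to call.

At B3LYP-D3(BJ)/def2-SVP the barrier is 12.9 kcal/mol for the tert-butyl member and 11.6 kcal/mol for the trifluoromethyl member; the trifluoromethyl member's is the lower by 1.3 kcal/mol.

The tert-butyl member's barrier stands at 17.7 kcal/mol and the trifluoromethyl member's at 16.6 kcal/mol at ωB97M-V/def2-TZVP; the gap is 1.1 kcal/mol, and the lower barrier is the trifluoromethyl member's.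

From B3LYP-D3(BJ)/def2-SVP to ωB97M-V/def2-TZVP the tert-butyl member's barrier moves by +4.8 kcal/mol and the trifluoromethyl member's by +5.0 kcal/mol; the gap, the trifluoromethyl member's barrier less the tert-butyl member's, goes from -1.3 kcal/mol to -1.1 kcal/mol: a move of 0.2 kcal/mol.

Taking the counted pairs of the class together, 123 pairs of 117 reactions, a gap moves by 0.5 kcal/mol in the median where a barrier moves by 3.8 kcal/mol (sizes alone), and by 0.9 kcal/mol or less in eight pairs of ten; 50 of the pairs have a gap that is called at B3LYP-D3(BJ)/def2-SVP: at ωB97M-V/def2-TZVP the order is kept in 42 of these, turned round in none and too close to call in 8; this pair is among those counted.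

With a further pair of the class in view, carry the gap over from B3LYP-D3(BJ)/def2-SVP to ωB97M-V/def2-TZVP unchanged and allow 0.9 kcal/mol, which covers eight cases of ten; against a gap's 0.5 kcal/mol, a barrier's own median move is 3.8 kcal/mol: twice as much or more; these numbers leave aside how near either level comes to the truth.

Worked on this pair: a move of 0.2 kcal/mol, within the allowance of 0.9 kcal/mol; and the order stands: the lower barrier is the trifluoromethyl member's at B3LYP-D3(BJ)/def2-SVP and at ωB97M-V/def2-TZVP.

How often such an estimate holds was counted on some computed cases of the class; for further cases it may hold less often.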